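The bonds to be made in `COC(=O)C[N+:1](=[CH2:8])[O-:2].N#CC[N:3]=[CH2:5]>>COC(=O)C[N:1]1[CH2:8][CH2:5][N:3](CC#N)[O:2]1` are C8-C5 and O2-N3. No bond breaks in this step. C8-N1 drops to a single bond, and C5-N3 drops to a single bond.

The left-hand partner, `[CH2:8]=[N+:1]([O-:2])CC(=O)OC`, holds N1 with a formal positive charge and O2 with a formal negative charge; N1 is bonded to C8, to O2 and to a methylene carbon bearing the methyl ester group. The right-hand partner, `[CH2:5]=[N:3]CC#N`, holds C5 doubly bonded to N3, and N3 bears the cyanomethyl group. C8 and C5 are both methylene ends, each with two hydrogens. Each new bond joins an atom of one partner to an atom of the other: C8 bonds to C5, and O2 bonds to N3. The product is `COC(=O)C[N:1]1[CH2:8][CH2:5][N:3](CC#N)[O:2]1`. It holds a five-membered ring. Going round that ring, the atoms run N1, C8, C5, N3, O2 and back to N1, so N1 and O2 stay bonded to each other. The methyl ester arm stays on N1 and the cyanomethyl group stays on N3, and the product carries no formal charge. The transition state of this path has the exo shape.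

The step drawn here, read from left to right, is a 1,3-dipolar cycloaddition of a nitrone to an imine. This way round is one of two ways in which these two partners could add; calculation alone does not settle which way such partners take in an experiment.

Here the level is B3LYP-D3(BJ)/def2-SVP in the gas phase, energies are told in electronic energy and a barrier is measured from the complex of the two partners, save where something else is named. By bond order is meant the Wiberg bond order in the IAO basis, by charge the IAO charge. C8 and C5, and O2 and N3, are the atom pairs to watch along the path. For these pairs, the point at 4% of the stretch of the path in which the bonds change has an electronic energy at B3LYP-D3(BJ)/def2-SVP in the gas phase of 5.5 kcal/mol above the complex of the two partners, with 2.68 Å for C8-C5 (bond order 0.06), 2.60 Å for O2-N3 (0.04).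

Where, on the way to the bonds C8-C5 and O2-N3, does the transition state lie? 55% of the stretch of the path in which the bonds change lies before the transition state. How far have C8-C5 and O2-N3 come in bond order at that saddle point? At the transition state the two forming bonds stand, on average, at 46% of their change in bond order; under 40% counts as early and over 60% as late, so it is central; the per cent of the stretch measures something else, the place on the way. The path has a single stage. What barrier stands in the way of C8-C5 and O2-N3? The climb comes out as a barrier that comes to 18.6 kcal/mol above the complex of the two partners, in electronic energy at B3LYP-D3(BJ)/def2-SVP in the gas phase. Beside it stands a barrier that comes to 22.1 kcal/mol above the complex of the two partners, in electronic energy at ωB97M-V/def2-TZVP//B3LYP-D3(BJ)/def2-SVP in the gas phase.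

Turning to C8-C5 and O2-N3, the point at 55% of the stretch of the path in which the bonds change has an electronic energy at B3LYP-D3(BJ)/def2-SVP in the gas phase of 18.6 kcal/mol above the complex of the two partners, with 1.91 Å for C8-C5 (bond order 0.54), 2.20 Å for O2-N3 (0.31). The path goes on beyond the point at 55% of that stretch: the energy there is still 11.6 kcal/mol above the minimum at the product end of the path. The step has a reaction energy of 7.0 kcal/mol between the minima at the two ends of the path, in electronic energy at B3LYP-D3(BJ)/def2-SVP in the gas phase.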